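`C1C[C:1](=[O+:9][O-:8])C1.CC[SH:7]`

Two bonds have to be made in this step, C1-S7 and O8-H7, and one has to be broken, S7-H7. The reaction as drawn is `C1C[C:1](=[O+:9][O-:8])C1.CC[SH:7]>>CC[S:7][C:1]1([O:9][OH:8])CCC1`. The step drawn here, read from left to right, is an addition of the S-H bond of a single thiol molecule across a carbonyl oxide, computed in the gas phase.

The carbonyl oxide `[O-:8][O+:9]=[C:1]1CCC1` has a four-membered carbon ring. Its ring carbon C1 is doubly bonded to O9, which bears a formal positive charge, and O9 is bonded to O8, which bears a formal negative charge. The thiol `CC[SH:7]` brings S7 and the hydrogen H7 bonded to it. In `CC[S:7][C:1]1([O:9][OH:8])CCC1`, C1 carries both S7 and O9, O9 stays bonded to O8, and the former H7 is bonded to O8, with the formal charges gone. C1-O9 drops to a single bond. The ethyl group stays on S7 and the ring stays whole. The drawing says which atoms change partners; what it leaves open concerns energy and sequence along the path.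

For everything below, unless the sentence names something else, read every energy as electronic energy at B3LYP-D3(BJ)/def2-SVP in the gas phase and every barrier as measured from the complex of the two partners. For the bonds, the bond orders are of Wiberg's kind, in the IAO basis and the charges are IAO charges. The path has a single stage.

Where does the transition state lie in the stretch in which the bonds change? 24% of the stretch of the path in which the bonds change lies before the transition state. The atoms to look at next are C1, S7, H7 and O8. The point at 25% of the stretch of the path in which the bonds change has an electronic energy at B3LYP-D3(BJ)/def2-SVP in the gas phase of 1.0 kcal/mol above the complex of the two partners, with 2.65 Å for C1-S7 (bond order 0.24), 1.62 Å for O8-H7 (0.19), 1.44 Å for S7-H7 (0.77).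

How high is the transition state? The calculation puts it at a 1.1 kcal/mol barrier at B3LYP-D3(BJ)/def2-SVP in the gas phase, in electronic energy, above the complex of the two partners, beside a 3.0 kcal/mol barrier at ωB97M-V/def2-TZVP//B3LYP-D3(BJ)/def2-SVP in the gas phase, in electronic energy, above the complex of the two partners.

How far have the three bonds come at the transition state? At the transition state the three forming and breaking bonds stand, on average, at 17% of their change in bond order; under 40% counts as early and over 60% as late, so it is early; the per cent of the stretch measures something else, the place on the way.

S7-H7 and O8-H7 share the atom H7. Do O8-H7 and S7-H7 change together or one after the other? Along the path O8-H7 and S7-H7 change together.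

At what point is each of the three bonds half changed? C1-S7 is half changed at 41% of the stretch of the path in which the bonds change; O8-H7 is half changed at 37% of that stretch; and S7-H7 is half changed at 38% of that stretch.

The bonds to look at now are C1-S7, O8-H7 and S7-H7. The point at 75% of the stretch of the path in which the bonds change has an electronic energy at B3LYP-D3(BJ)/def2-SVP in the gas phase of 23.1 kcal/mol below the complex of the two partners, with 2.19 Å for C1-S7 (bond order 0.78), 1.00 Å for O8-H7 (0.74), 2.07 Å for S7-H7 (0.15).

At 75% of that stretch the path is not yet at its end: the energy there lies 12.8 kcal/mol above the minimum at the product end of the path. The step as drawn has a reaction energy of -35.9 kcal/mol at B3LYP-D3(BJ)/def2-SVP in the gas phase, in electronic energy, between the minima at the two ends of the path.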